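I look at the ring of atoms in which the bonds change. There are two such rings, one per channel, and both are built from the same two molecules: `N[C:8](=O)[O:5]O` and `C[CH2:1][CH3:7]`.

Channel 1 reads `N[C:8](=O)[O:5]O.C[CH2:1][CH3:7]>>C[CH:1]=[CH2:7].N[CH:8]=O.O[OH:5]`. I count the reacting atoms: C1, C7, H7, C8, O5, H1. That is a ring of six atoms at the transition state. I go round it. C7-H7 breaks. H7-C8 forms. C8-O5 breaks. H1-O5 forms. C1-H1 breaks. C1-C7 rises to a double bond. The products are `C=CC`, `NC=O` and `OO`. Propane gives up two hydrogens, one to the carbonyl carbon and one to the oxygen that leaves it.

Channel 2 reads `N[C:8](=O)[O:5]O.C[CH2:1]C>>C[CH:1](C)[C:8](N)=O.O[OH:5]`. Here the reacting atoms are C1, H1, O5, C8. That is a ring of four atoms at the transition state. C1-H1 breaks. H1-O5 forms. C8-O5 breaks. C1-C8 forms. The products are `CC(C)C(N)=O` and `OO`.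

I note what the two share. In both, O5 leaves C8 and takes H1 from C1. The fork lies at C8. Does it take a hydrogen from C7, or does it bond to C1 itself?

My questions are these. How far has each bond come at each saddle point? How evenly do the bonds change? How high is each barrier?

I fix the terms before any such number: charges are IAO charges and bond orders are Wiberg bond orders in the IAO basis, at B3LYP-D3(BJ)/def2-SVP on the data set's geometries.

Channel 1 comes up for inspection. In the calculation, the several forming and breaking bonds have made 54% of their change in bond order on average at the transition state of channel 1. Now pair by pair. The two bonds at C8: H7-C8 and C8-O5 are about equally far along at the transition state of channel 1. The two bonds at H1: at the transition state of channel 1, C1-H1 and H1-O5 are about equally far along. Then I set one pair against the other: at the transition state of channel 1, H7-C8 is further along than H1-O5, and at the transition state of channel 1, C8-O5 is further along than C1-H1. The two carbon-hydrogen bonds of propane remain: at the transition state of channel 1, C1-H1 is less advanced than C7-H7.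

Where does the charge sit in this ring? The computed picture has 0.41 e on C8 at the transition state of channel 1, -0.34 e on O5 and 0.23 e on H1.

Now channel 2. There the four forming and breaking bonds have made 50% of their change in bond order on average at the transition state of channel 2. I take the breaking bonds against the new carbon-carbon bond: at the transition state of channel 2, C1-H1 is further along than C1-C8, and C8-O5 is further along than C1-C8 at the transition state of channel 2. Against the new bond to oxygen: C1-H1 is further along than H1-O5 at the transition state of channel 2, and at the transition state of channel 2, C8-O5 is further along than H1-O5.

The same three atoms carry 0.50 e on C8 at the transition state of channel 2, -0.43 e on O5 and 0.28 e on H1.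

How do the two saddle points compare in evenness? I find that the synchronicity at the transition state of channel 1, 0.81, and that at the transition state of channel 2, 0.77, are about the same. And in position: the transition state is central in both channels.

Now I need energies. The convention: unless something else is named, an energy here is an electronic energy at B3LYP-D3/TZVP in the gas phase, and a barrier is counted from the separate reactants, each as the data set optimised it on its own. The energies are the RGD1 data set's own, at B3LYP-D3/TZVP; the set assigned each saddle point to its reaction with a trained classifier and reports no path followed from any of them at a DFT level; bond orders and charges are ours, at B3LYP-D3(BJ)/def2-SVP on the data set's geometries.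

What separates the two product sides? On that, the reaction energy in electronic energy at B3LYP-D3/TZVP in the gas phase (between the molecules of the two sides, each as the data set optimised it on its own) on channel 1, 33.7 kcal/mol, is higher than that on channel 2, 6.8 kcal/mol.

Then the barriers, both from the common zero: from channel 1 to channel 2 the barrier in electronic energy at B3LYP-D3/TZVP in the gas phase (above the separate reactants, each as the data set optimised it on its own) goes down by 9.1 kcal/mol, from 84.5 kcal/mol to 75.4 kcal/mol.

What can I say of the outcome? No winner is named among these channels: the data set holds further channels from this reactant that are not told here.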